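Start with the reactant, `C=[C:9](/[C:3](N)=[CH:4]\C)[CH:1](N)[NH2:6]`. C1 carries one hydrogen and two nitrogens: a plain amino group and N6, an amino nitrogen that holds H6. C1 is joined to C9, and C9 bears a terminal methylene group as well as its bond to C3. C3 carries another amino group and is doubly bonded to C4, which bears a methyl group.

What does the drawing ask of these atoms? The step as drawn is `C=[C:9](/[C:3](N)=[CH:4]\C)[CH:1](N)[NH2:6]>>[H]/[N:6]=[CH:1]\N.C=[C:9]=[C:3](N)[CH2:4]C`. One fragment keeps C1 and N6, the other keeps C9, C3 and C4, and H6 ends up on C4. So N6-H6 breaks, C4-H6 forms and C1-C9 breaks. C1-N6 rises to a double bond, C3-C9 rises to a double bond, and C3-C4 drops to a single bond. The reacting atoms C1, N6, H6, C4, C3 and C9 form a ring of six atoms at the transition state.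

How hard should this be? From the structures one would expect the groups to ease the step. The forecaster reasoned that departure of the hydrogen from a nitrogen should help. The other amino group on C1 should donate into the forming double bond and make C1-C9 cheaper to break. Against that, the allene should be a high-energy arrangement. The forecaster argued that a carbon-carbon single bond would still have to be cleaved with no push from a leaving group. It concluded that these pulls would leave the barrier below that of a bare hydrocarbon version.

And how should the bonds move in time? The forecaster reasoned that hydrogen transfer would be the cheaper motion, so that N6-H6 would stretch appreciably before C1-C9 had moved much. The transition state should sit midway between reactant and product. The forecaster expected one transition state and no intermediate, so the path should run in one stage.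

Now to the path itself. Barriers are counted from the minimum at the reactant end of the path; unless something else is named they are given in electronic energy, in the gas phase, at B3LYP-D3(BJ)/def2-SVP. By bond order is meant the Wiberg bond order in the IAO basis. Three bonds are the ones to watch: the forming C4-H6, the breaking N6-H6 and the breaking C1-C9. Where do these three stand near the start of the climb? 2% into the stretch of the path in which the bonds change, the electronic energy at B3LYP-D3(BJ)/def2-SVP in the gas phase stands at 17.4 kcal/mol above the minimum at the reactant end of the path; C4-H6 is 1.98 Å long (bond order 0.05), N6-H6 is 1.02 Å long (0.86), C1-C9 is 1.58 Å long (0.93).

Where on the path is the top? The transition state lies at 43% of the stretch of the path in which the bonds change. The blind forecast that the transition state would be central does not hold: judged by how far the bond changes have come, the transition state is late.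

How high is that top? The climb comes out as a barrier of 52.5 kcal/mol in electronic energy above the minimum at the reactant end of the path at B3LYP-D3(BJ)/def2-SVP in the gas phase. The same saddle point also carries a barrier of 56.9 kcal/mol in electronic energy above the minimum at the reactant end of the path at ωB97M-V/def2-TZVP//B3LYP-D3(BJ)/def2-SVP in the gas phase. As for the height, the blind forecast of 38.0 kcal/mol for the barrier in electronic energy above the minimum at the reactant end of the path at B3LYP-D3(BJ)/def2-SVP in the gas phase lies 14.5 kcal/mol under the calculated value.

Do the bonds change together or one after the other? Start with the pair that shares H6. Along the path N6-H6 and C4-H6 change together. On the sequence of N6-H6 and C1-C9, the blind forecast that N6-H6 would change before C1-C9 along the path has the numbers leaning its way: the bond orders on the far side of the saddle put N6-H6 ahead, though the lead is not large enough on every measure for a firm call. For the overall course, the forecast that the path would run in one stage holds: along the path the bonds change in one stage.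

What is left to look at beyond the top? The same three bonds, at a point on the far side of the saddle. 74% into the stretch of the path in which the bonds change, the electronic energy at B3LYP-D3(BJ)/def2-SVP in the gas phase stands at 44.6 kcal/mol above the minimum at the reactant end of the path; C4-H6 is 1.11 Å long (bond order 0.85), N6-H6 is 1.95 Å long (0.07), C1-C9 is 2.17 Å long (0.20). At 74% of that stretch the path is not yet at its end: the energy there lies 26.6 kcal/mol above the minimum at the product end of the path. The whole step comes with a reaction energy of 18.0 kcal/mol in electronic energy between the minima at the two ends of the path at B3LYP-D3(BJ)/def2-SVP in the gas phase.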